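How high is the barrier of this step, when one saddle point can be quoted as several different numbers?

Let us read the groups off the drawing, `C[S:7][O:6][C@H:3](C)[C:2]#[C:4]C(F)F>>C[S@:7](=[O:6])[C:4](C(F)F)=[C:2]=[CH:3]C`. S7 carries a methyl group and is bonded to O6, and O6 is bonded to C3. C3 carries a methyl group and a hydrogen. C3 is joined to C2, and C2 is triple-bonded to C4, which carries the difluoromethyl group. As drawn, C4-S7 forms and C3-O6 breaks. At the transition state the reacting atoms form a ring of five atoms. As drawn, from left to right, this step is a [2,3]-sigmatropic rearrangement of a propargylic sulfenate to an allenyl sulfoxide.

Now for the expectations. The forecaster reasoned that no charged or radical intermediate would have to be paid for. The methyl group on C3 should stabilise the partial positive character developing there. The difluoromethyl group on C4 should make C4 a more willing partner for the sulfur and should lower the barrier somewhat. The forecaster thought that the linear alkyne would let the sulfur approach with ease. For the overall energy, the forecaster reasoned that a strong sulfoxide bond and a carbon-sulfur bond would outweigh a weak sulfur-oxygen single bond and a carbon-oxygen bond. It thought the penalty of turning the alkyne into an allene would be small. The forecaster concluded that the product would lie below the reactant.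

Now to the calculation. Unless something else is named, an energy here is an electronic energy at ωB97M-V/def2-TZVP on geometries from B3LYP-D3(BJ)/def2-SVP in the gas phase and a barrier is counted from the reactant at its lowest located minimum. The climb comes out as a 14.9 kcal/mol barrier in electronic energy above the reactant at its lowest located minimum at ωB97M-V/def2-TZVP//B3LYP-D3(BJ)/def2-SVP in the gas phase. The blind forecast of 20.0 kcal/mol for the barrier in electronic energy above the reactant at its lowest located minimum at ωB97M-V/def2-TZVP//B3LYP-D3(BJ)/def2-SVP in the gas phase came out 5.1 kcal/mol too high.

That is one answer, and the others come from changing what is counted. Zero-point energy is the vibrational energy that a molecule keeps even at absolute zero. With that term the saddle point stands at a 13.7 kcal/mol barrier in electronic energy with zero-point energy above the reactant at its lowest located minimum at ωB97M-V/def2-TZVP//B3LYP-D3(BJ)/def2-SVP in the gas phase. The barrier, counted from the reactant at its lowest located minimum, falls by 1.2 kcal/mol when electronic energy with zero-point energy takes the place of electronic energy at B3LYP-D3(BJ)/def2-SVP in the gas phase. Enthalpy brings a 13.2 kcal/mol barrier in enthalpy above the reactant at its lowest located minimum at ωB97M-V/def2-TZVP//B3LYP-D3(BJ)/def2-SVP in the gas phase. The barrier, counted from the reactant at its lowest located minimum, falls by 1.7 kcal/mol when enthalpy takes the place of electronic energy at B3LYP-D3(BJ)/def2-SVP in the gas phase. Free energy then enters as a 15.3 kcal/mol barrier in free energy (harmonic, 1 atm) above the reactant at its lowest located minimum at ωB97M-V/def2-TZVP//B3LYP-D3(BJ)/def2-SVP in the gas phase. The barrier, counted from the reactant at its lowest located minimum, moves by 0.4 kcal/mol when free energy (harmonic, 1 atm) takes the place of electronic energy at B3LYP-D3(BJ)/def2-SVP in the gas phase: the two values count as about the same. The treatment of low modes leads to a 14.6 kcal/mol barrier in free energy (low modes after Grimme, 1 atm) above the reactant at its lowest located minimum at ωB97M-V/def2-TZVP//B3LYP-D3(BJ)/def2-SVP in the gas phase. The standard state brings a 15.3 kcal/mol barrier in free energy (harmonic, 1 M) above the reactant at its lowest located minimum at ωB97M-V/def2-TZVP//B3LYP-D3(BJ)/def2-SVP in the gas phase. Both choices at once bring a 14.6 kcal/mol barrier in free energy (low modes after Grimme, 1 M) above the reactant at its lowest located minimum at ωB97M-V/def2-TZVP//B3LYP-D3(BJ)/def2-SVP in the gas phase.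

Next, keep the structures and change the method. One set of structures, the saddle point and the minima on both sides as optimised at B3LYP-D3(BJ)/def2-SVP, gives a barrier in electronic energy above the reactant at its lowest located minimum in the gas phase of 16.6 kcal/mol at B3LYP-D3(BJ)/def2-SVP, 18.0 kcal/mol at B3LYP/6-31G(d), 11.5 kcal/mol at B3LYP-D3(BJ)/def2-TZVP, 20.5 kcal/mol at ωB97X-D/def2-SVP and 14.9 kcal/mol at ωB97M-V/def2-TZVP. Level by level, set against B3LYP-D3(BJ)/def2-SVP, B3LYP/6-31G(d)//B3LYP-D3(BJ)/def2-SVP raises the barrier, counted from the reactant at its lowest located minimum, by 1.4 kcal/mol; both barriers are in electronic energy in the gas phase. Next in line, set against B3LYP-D3(BJ)/def2-SVP, B3LYP-D3(BJ)/def2-TZVP//B3LYP-D3(BJ)/def2-SVP lowers the barrier, counted from the reactant at its lowest located minimum, by 5.1 kcal/mol; both barriers are in electronic energy in the gas phase. Finally, set against B3LYP-D3(BJ)/def2-SVP, ωB97X-D/def2-SVP//B3LYP-D3(BJ)/def2-SVP raises the barrier, counted from the reactant at its lowest located minimum, by 3.9 kcal/mol; both barriers are in electronic energy in the gas phase.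

That leaves the question of where the step leads. The path closes with a 4.1 kcal/mol reaction energy in electronic energy between the minima at the two ends of the path at B3LYP-D3(BJ)/def2-SVP in the gas phase. Its two ends also carry a -4.6 kcal/mol reaction energy in electronic energy between the minima at the two ends of the path at ωB97M-V/def2-TZVP//B3LYP-D3(BJ)/def2-SVP in the gas phase. The step shows a -5.1 kcal/mol reaction energy in electronic energy between the reactant and the product, each at its lowest located minimum at ωB97M-V/def2-TZVP//B3LYP-D3(BJ)/def2-SVP in the gas phase. The blind forecast of -18.0 kcal/mol for the reaction energy in electronic energy between the reactant and the product, each at its lowest located minimum at ωB97M-V/def2-TZVP//B3LYP-D3(BJ)/def2-SVP in the gas phase came out 12.9 kcal/mol too low.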